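We begin at the reactant end of the path, where every bond stands as drawn on the left of this scheme: `C[C:5](Cl)=[C:1]=O.CCC(C)=[C:9]=[O:4]>>CC/C(C)=[C:9]1/[C@@:5](C)(Cl)[C:1](=O)[O:4]1`. As drawn, from left to right, this step is a [2+2] cycloaddition of two ketenes to a 4-alkylidene beta-lactone (the diketene type).

Let us read the left side slowly. In `C[C:5](Cl)=[C:1]=O`, C5 carries a methyl group and a chlorine, C5 is doubly bonded to C1, and C1 is doubly bonded to its oxygen. In `CCC(C)=[C:9]=[O:4]`, C9 is doubly bonded to O4 and, on its other side, to a carbon that carries a methyl group and an ethyl group.

Now the right side, `CC/C(C)=[C:9]1\[O:4][C:1](=O)[C@:5]1(C)Cl`. C5 has kept its methyl group and its chlorine, and it is now bonded to both C1 and C9. C1 keeps its own oxygen as a carbonyl group and is now bonded to O4 as well. C9 keeps its double bond to the carbon with the methyl and ethyl groups. The molecule on the right holds a four-membered ring of three carbons and one oxygen.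

Two bonds form, then: C5-C9 and C1-O4. Each new bond joins an atom of one molecule to an atom of the other. C5-C1 drops to a single bond, and C9-O4 drops to a single bond.

For the bonds we keep one convention: bond orders are Wiberg bond orders in the IAO basis and charges are IAO charges. Three things are open. Where on the path does the transition state lie? How high does it stand? And do C5-C9 and C1-O4 change together or one after the other? For the heights, one agreement: what follows is electronic energy at B3LYP-D3(BJ)/def2-SVP in the gas phase wherever nothing else is named, with each barrier counted from the complex of the two partners.

Let us walk along the path from the reactant end and keep our eyes on two gaps, the distance from C5 to C9 and the distance from C1 to O4. We stop once on the way up to the saddle point and read both gaps. At 25% of the stretch of the path in which the bonds change the electronic energy at B3LYP-D3(BJ)/def2-SVP in the gas phase is 24.9 kcal/mol above the complex of the two partners, with C5-C9 at 2.08 Å (bond order 0.31), C1-O4 at 2.24 Å (0.13).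

Where, then, is the summit? The transition state comes at 30% of the stretch of the path in which the bonds change. And how high does it stand? The climb comes out as a barrier of 25.4 kcal/mol in electronic energy above the complex of the two partners at B3LYP-D3(BJ)/def2-SVP in the gas phase. Beside it we set a barrier of 26.0 kcal/mol in electronic energy above the complex of the two partners at ωB97M-V/def2-TZVP//B3LYP-D3(BJ)/def2-SVP in the gas phase.

Now the sequence. Do the two new bonds move as a pair, or does one go ahead of the other? Along the path C5-C9 changes before C1-O4. We can place each of them on the same scale. C5-C9 is half changed at 35% of the stretch of the path in which the bonds change. C1-O4 is half changed at 55% of that stretch.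

Past the summit, the same two gaps deserve a second look, along with the bond orders beside them. At 76% of the stretch of the path in which the bonds change the electronic energy at B3LYP-D3(BJ)/def2-SVP in the gas phase is 6.8 kcal/mol below the complex of the two partners, with C5-C9 at 1.57 Å (bond order 0.91), C1-O4 at 1.51 Å (0.82). The point at 76% of that stretch is not the path's end: its energy stands 24.7 kcal/mol above the minimum at the product end of the path. The calculation gives a -31.5 kcal/mol reaction energy in electronic energy between the minima at the two ends of the path at B3LYP-D3(BJ)/def2-SVP in the gas phase.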